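I start with the drawing and nothing else. The step is `Br[C:2]#[N+:6][O-:7].CN(C)[C:5]#[C:9]C>>CN(C)[c:5]1[c:2](Br)[n:6][o:7][c:9]1C`. Take the left partner. C2 carries a bromine and is triple-bonded to N6. N6 bears a formal plus charge and holds O7, which bears a formal minus charge. So the reacting atoms of this partner are a chain of three: C2, N6, O7, with the bromine on one end. Now the right partner. It has a carbon-carbon triple bond, C5-C9. C5 carries the dimethylamino group, and C9 carries a methyl group. Those two substituents sit directly on the reacting carbons.

Next I read the product. C2-C5 is a new bond, and O7-C9 is a new bond. C2, N6, O7, C9 and C5 now make up a five-membered ring. The bromine stays on C2, the dimethylamino group stays on C5, and the methyl group stays on C9. I commit to that connectivity.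

The step drawn here, read from left to right, is a 1,3-dipolar cycloaddition of a nitrile oxide to an alkyne.

What I want now is the height of the climb. What does "the barrier" mean for this one saddle point? Is it one number? How far apart do the values lie if I hold the structures still and change only the method?

I need a convention before any energy. The level is ωB97M-V/def2-TZVP//B3LYP-D3(BJ)/def2-SVP in the gas phase, the energies are given in electronic energy and a barrier is counted from the complex of the two partners, unless something else is named. On that footing, the step has a barrier of 20.3 kcal/mol above the complex of the two partners, in electronic energy at ωB97M-V/def2-TZVP//B3LYP-D3(BJ)/def2-SVP in the gas phase.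

Now I keep the geometries and swap the method. With the saddle point and the minima on both sides kept as optimised at B3LYP-D3(BJ)/def2-SVP, the barrier in electronic energy above the complex of the two partners in the gas phase comes to 16.7 kcal/mol at B3LYP-D3(BJ)/def2-SVP, 13.5 kcal/mol at B3LYP/6-31G(d), 23.7 kcal/mol at M06-2X/def2-TZVP, 17.6 kcal/mol at PBE0-D3(BJ)/def2-SVP and 20.3 kcal/mol at ωB97M-V/def2-TZVP.

I take the level of the geometries as my reference and go through the others one at a time. To begin, going from B3LYP-D3(BJ)/def2-SVP to B3LYP/6-31G(d)//B3LYP-D3(BJ)/def2-SVP, in electronic energy in the gas phase, lowers the barrier, counted from the complex of the two partners, by 3.2 kcal/mol. I move on to the next method. For this one, going from B3LYP-D3(BJ)/def2-SVP to M06-2X/def2-TZVP//B3LYP-D3(BJ)/def2-SVP, in electronic energy in the gas phase, raises the barrier, counted from the complex of the two partners, by 7.0 kcal/mol. One more remains. In this last comparison, going from B3LYP-D3(BJ)/def2-SVP to PBE0-D3(BJ)/def2-SVP//B3LYP-D3(BJ)/def2-SVP, in electronic energy in the gas phase, moves the barrier, counted from the complex of the two partners, by 0.9 kcal/mol: the two values count as about the same.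

That settles the climb for me. Where does the path end? It ends at the closed ring.

The step has a reaction energy that comes to -81.6 kcal/mol between the minima at the two ends of the path, in electronic energy at B3LYP-D3(BJ)/def2-SVP in the gas phase.

The calculation also gives a reaction energy that comes to -89.3 kcal/mol between the minima at the two ends of the path, in electronic energy at ωB97M-V/def2-TZVP//B3LYP-D3(BJ)/def2-SVP in the gas phase.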